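Which groups sit on the reacting atoms? In the nitrone `COc1ccc(/[CH:7]=[N+:6](/C)[O-:9])cc1`, C7 carries a hydrogen and a para-methoxyphenyl group, and N6 carries a methyl group and O9. In the alkyne `C[C:3]#[C:5]Br`, C3 carries a methyl group and C5 a bromine.

What do the two molecules become? The product drawn is `COc1ccc([C@@H:7]2[N:6](C)[O:9][C:5](Br)=[C:3]2C)cc1`, with a ring of five atoms: C7, N6, O9, C5 and C3. Two bonds form, C7-C3 and O9-C5. C7-N6 drops to a single bond, and C3-C5 drops to a double bond. The step drawn here, read from left to right, is a 1,3-dipolar cycloaddition of a nitrone to an alkyne.

How high should the climb be? The forecaster reasoned that neither the methyl group nor the bromine would strongly lower the alkyne's unoccupied orbital. It expected the alkyne to remain a poor acceptor. The forecaster thought that the para-methoxyphenyl group would make the nitrone a slightly better donor. The methyl group beside C7 and the bromine beside O9 should each add a little to the barrier.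

And how much energy should the whole step release? The forecaster reasoned that exchanging bonds of the alkyne and the nitrone for two new single bonds would be substantially exothermic. It expected the change from alkyne to alkene to give back more than a change from alkene to alkane would. The forecaster assumed that electronic energies would exaggerate the exothermicity.

Now the calculation. Unless something else is named, barriers are counted from the separated molecules and given in electronic energy, in the gas phase, at ωB97M-V/def2-TZVP//B3LYP-D3(BJ)/def2-SVP. The saddle point stands at a barrier that comes to 16.3 kcal/mol above the separated molecules, in electronic energy at ωB97M-V/def2-TZVP//B3LYP-D3(BJ)/def2-SVP in the gas phase. The blind forecast of 15.5 kcal/mol for the barrier in electronic energy above the separated molecules at ωB97M-V/def2-TZVP//B3LYP-D3(BJ)/def2-SVP in the gas phase proved 0.8 kcal/mol too low, which counts as a hit.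

From where is that climb counted? The two partners also form a complex at the reactant end of the path, and the count can start there. The same saddle point then carries a barrier that comes to 21.5 kcal/mol above the complex of the two partners, in electronic energy at ωB97M-V/def2-TZVP//B3LYP-D3(BJ)/def2-SVP in the gas phase. The distance between the two zeros can also be read at the level of the geometries. Counted from the complex of the two partners the barrier in electronic energy at B3LYP-D3(BJ)/def2-SVP in the gas phase is 6.8 kcal/mol higher than counted from the separated molecules. Keep basis-set superposition in mind: with a double-zeta basis, partners that sit close use each other's basis functions, so the complex and the saddle point both come out a few kcal/mol too low relative to the separated molecules.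

What do other levels make of the same structures? On the geometries optimised at B3LYP-D3(BJ)/def2-SVP, the saddle point's and those of the minima on both sides, the barrier in electronic energy above the separated molecules in the gas phase comes to 12.1 kcal/mol at B3LYP-D3(BJ)/def2-SVP, 16.5 kcal/mol at B3LYP-D3(BJ)/def2-TZVP, 13.5 kcal/mol at M06-2X/6-31G(d) and 16.3 kcal/mol at ωB97M-V/def2-TZVP. Taking the first of these as the reference, going from B3LYP-D3(BJ)/def2-SVP to B3LYP-D3(BJ)/def2-TZVP//B3LYP-D3(BJ)/def2-SVP, in electronic energy in the gas phase, raises the barrier, counted from the separated molecules, by 4.4 kcal/mol. For the other functional, going from B3LYP-D3(BJ)/def2-SVP to M06-2X/6-31G(d)//B3LYP-D3(BJ)/def2-SVP, in electronic energy in the gas phase, raises the barrier, counted from the separated molecules, by 1.4 kcal/mol.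

Last comes the surrounding medium. The barrier, counted from the separated molecules, rises by 2.7 kcal/mol on the way from the gas phase into a conductor-like polarizable continuum model of acetonitrile, at B3LYP-D3(BJ)/def2-SVP, in electronic energy; the barrier, counted from the separated molecules, rises by 2.2 kcal/mol on the way from the gas phase into the SMD (solvation model based on density) continuum model of acetonitrile, at B3LYP-D3(BJ)/def2-SVP, in electronic energy. The barrier, counted from the separated molecules, rises by 1.5 kcal/mol on the way from the gas phase into a conductor-like polarizable continuum model of toluene, at B3LYP-D3(BJ)/def2-SVP, in electronic energy; the barrier, counted from the separated molecules, rises by 1.9 kcal/mol on the way from the gas phase into the SMD (solvation model based on density) continuum model of toluene, at B3LYP-D3(BJ)/def2-SVP, in electronic energy.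

Where does the step lead? The path ends with a -38.1 kcal/mol reaction energy between the minima at the two ends of the path, in electronic energy at B3LYP-D3(BJ)/def2-SVP in the gas phase. The calculation also gives a -43.9 kcal/mol reaction energy between the minima at the two ends of the path, in electronic energy at ωB97M-V/def2-TZVP//B3LYP-D3(BJ)/def2-SVP in the gas phase. The step closes with a -49.3 kcal/mol reaction energy between the separate, relaxed molecules of the two sides, in electronic energy at ωB97M-V/def2-TZVP//B3LYP-D3(BJ)/def2-SVP in the gas phase. On the energy of the whole step, the blind forecast of -37.0 kcal/mol for the reaction energy in electronic energy between the separate, relaxed molecules of the two sides at ωB97M-V/def2-TZVP//B3LYP-D3(BJ)/def2-SVP in the gas phase proved 12.3 kcal/mol too high.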